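`C/[N+:9]([CH2-:6])=[CH:5]/[C:7](C)=O.C[N:4]=[CH2:2]`

What does the group on C5 of the dipole do to the barrier when an acetyl group stands there in place of a cyano group? The acetyl member runs as `C/[N+:9]([CH2-:6])=[CH:5]/[C:7](C)=O.C[N:4]=[CH2:2]>>C[N:9]1[CH2:6][N:4](C)[CH2:2][C@H:5]1[C:7](C)=O`. The cyano member has the dipole `[CH2-:6]/[N+:9](C)=[CH:5]\C#N` and the same partner imine, `[CH2:2]=[N:4]C`. N9 stands in the middle of the dipole, with C5 on one side and the methylene end C6 on the other, and the imine brings C2 and N4. Two bonds form, C5-C2 and C6-N4, and C2-N4 and C5-N9 each drop to a single bond. The varied group stands directly on C5, an atom that gains a bond. How high is the barrier in each member? Which new bond has come further at the transition state, and where does the charge sit?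

Unless the sentence names something else, read every energy as electronic energy at ωB97M-V/def2-TZVP on geometries from B3LYP-D3(BJ)/def2-SVP in the gas phase and every barrier as measured from the separated molecules. In the calculation, from the cyano member to the acetyl member the barrier in electronic energy above the separated molecules at ωB97M-V/def2-TZVP//B3LYP-D3(BJ)/def2-SVP in the gas phase goes up by 1.6 kcal/mol, from 2.6 kcal/mol to 4.2 kcal/mol.

The charges are IAO charges and the bond orders are of Wiberg's kind, in the IAO basis, at B3LYP-D3(BJ)/def2-SVP. Along the path, the transition state is early in both members, and the two members are about the same in the mean share of their change in bond order that the two forming bonds have made, the charge on C5 and the charge on C2, all at the transition state. The bond at the atom that carries the group is C5-C2, and the question now is how it stands against C6-N4. In the optimised structure, at the transition state of the acetyl member, C5-C2 is less advanced than C6-N4. How evenly do the two new bonds change in the pair? The synchronicity at the transition state of the cyano member, 0.87, is larger than that at the transition state of the acetyl member, 0.64.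

The step ends in the ring products `CC(=O)[C@@H]1CN(C)CN1C` and `CN1C[C@@H](C#N)N(C)C1`, and for this end of the path the reaction energy in electronic energy between the separate, relaxed molecules of the two sides at ωB97M-V/def2-TZVP//B3LYP-D3(BJ)/def2-SVP in the gas phase for the cyano member, -53.4 kcal/mol, is lower than that for the acetyl member, -48.2 kcal/mol. The two barriers have a second reading as well, with the energies taken on the geometry's own method: the barrier in electronic energy above the separated molecules at B3LYP-D3(BJ)/def2-SVP in the gas phase for the cyano member, -0.3 kcal/mol, and that for the acetyl member, 0.5 kcal/mol, are about the same.

The atoms of C6-N4 remain to be looked at, back at the transition state. The charge on C6 at the transition state of the acetyl member, -0.10 e, is more positive than that at the transition state of the cyano member, -0.13 e, and the charge on N4 at the transition state of the cyano member, -0.25 e, is more negative than that at the transition state of the acetyl member, -0.21 e. Does the charge on N4 go along with the barrier in this pair?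

In this pair the lower barrier in electronic energy above the separated molecules at ωB97M-V/def2-TZVP//B3LYP-D3(BJ)/def2-SVP in the gas phase goes with the more negative charge on N4 at the transition state.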